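I start from the drawing. One partner is `O=C[c:2]1[cH:5][cH:1]o[cH:9]1`, a five-membered ring with one oxygen. C1 and C9 are the two carbons next to that ring oxygen. C2 bears the formyl group and is joined to C9. C5 bears only hydrogen and is joined to C1. The other partner is `C[N:4]=[O:7]`, a methyl group on N4, with N4 doubly bonded to O7. Two bonds form: C1-N4 forms and C9-O7 forms. In the product `C[N:4]1[O:7][C@@H:9]2O[C@H:1]1[CH:5]=[C:2]2C=O` the ring oxygen bridges C1 and C9. At the saddle point the reacting atoms make a ring of six, and its shape is exo.

Now the height, before any number. The forecaster reasoned that the ring would have to give up its cyclic stabilisation to act as a diene. It reasoned that the formyl group would pull electron density from the ring, and that this should make the climb harder against an electrophilic partner. The forecaster thought that the weak double bond between nitrogen and oxygen should make that partner reactive. For the energy of reaction, the forecaster expected a good net trade of two double bonds, one of them weak, for two new single bonds. It thought that the oxygen bridge would take back part of that gain.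

I need a convention: barriers are counted from the separated molecules; unless something else is named they are given in electronic energy, in the gas phase, at ωB97M-V/def2-TZVP//B3LYP-D3(BJ)/def2-SVP. At that setting the saddle point stands at a barrier of 24.1 kcal/mol in electronic energy above the separated molecules at ωB97M-V/def2-TZVP//B3LYP-D3(BJ)/def2-SVP in the gas phase. The blind forecast of 16.0 kcal/mol for the barrier in electronic energy above the separated molecules at ωB97M-V/def2-TZVP//B3LYP-D3(BJ)/def2-SVP in the gas phase came out 8.1 kcal/mol too low. Across the whole step I find a reaction energy of -6.1 kcal/mol in electronic energy between the separate, relaxed molecules of the two sides at ωB97M-V/def2-TZVP//B3LYP-D3(BJ)/def2-SVP in the gas phase. On that energy, the blind forecast of -9.0 kcal/mol for the reaction energy in electronic energy between the separate, relaxed molecules of the two sides at ωB97M-V/def2-TZVP//B3LYP-D3(BJ)/def2-SVP in the gas phase came out 2.9 kcal/mol too low.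

Next, the kind of energy. Zero-point energy comes in: going from electronic energy to electronic energy with zero-point energy at B3LYP-D3(BJ)/def2-SVP in the gas phase raises the barrier, counted from the separated molecules, by 1.8 kcal/mol. Enthalpy is next: going from electronic energy to enthalpy at B3LYP-D3(BJ)/def2-SVP in the gas phase moves the barrier, counted from the separated molecules, by 0.8 kcal/mol, which counts as about the same. Then free energy: going from electronic energy to free energy (harmonic, 1 atm) at B3LYP-D3(BJ)/def2-SVP in the gas phase raises the barrier, counted from the separated molecules, by 14.6 kcal/mol. The treatment after Grimme lets each vibration's entropy lie between that of a harmonic oscillator and that of a free rotor, closer to the rotor the softer the vibration, while zero-point energy and enthalpy stay harmonic. With it, going from electronic energy to free energy (low modes after Grimme, 1 atm) at B3LYP-D3(BJ)/def2-SVP in the gas phase raises the barrier, counted from the separated molecules, by 14.8 kcal/mol. I then change the standard state and obtain a barrier of 37.0 kcal/mol in free energy (low modes after Grimme, 1 M) above the separated molecules at ωB97M-V/def2-TZVP//B3LYP-D3(BJ)/def2-SVP in the gas phase.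

One question is left: from where do I count? The two partners form a complex, and from it the calculation has a barrier of 26.1 kcal/mol in electronic energy above the complex of the two partners at ωB97M-V/def2-TZVP//B3LYP-D3(BJ)/def2-SVP in the gas phase.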